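Start with what sits on the reacting atoms in `C1C[N+:3]([O-:8])=[CH:4]C1.C[C:5](C(F)(F)F)=[CH2:7]>>C[C@:5]1(C(F)(F)F)[C@@H:4]2CCC[N:3]2[O:8][CH2:7]1`. As drawn, from left to right, this step is a 1,3-dipolar cycloaddition of a nitrone to an alkene. The nitrone `[O-:8][N+:3]1=[CH:4]CCC1` is a five-membered ring. Its C4 is double-bonded to N3 and carries one hydrogen and a ring methylene. N3 carries O8 and another ring methylene, with a formal positive charge on N3 and a formal negative charge on O8. The alkene `[CH2:7]=[C:5](C)C(F)(F)F` has two different ends: C7 is a methylene end, while C5 carries a methyl group and a trifluoromethyl group. Two bonds form: C4-C5 joins the nitrone carbon to the substituted alkene carbon, and O8-C7 joins the oxygen to the methylene end. C4-N3 drops to a single bond, and C5-C7 drops to a single bond. The formal charges are gone in the product `C[C@@:5]1(C(F)(F)F)[CH2:7][O:8][N:3]2CCC[C@H:4]21`. It has a new five-membered ring of N3, O8, C7, C5 and C4, fused to the original ring through N3 and C4. C4 and C5 are stereocentres, and C5 has four carbon neighbours. Every barrier is taken from the separated molecules; a solvent model enters by single points alone, on the geometries optimised in the gas phase; one level serves throughout, B3LYP-D3(BJ)/def2-SVP, and the energies are electronic. The barrier of this step is 9.4 kcal/mol in a conductor-like polarizable continuum model of acetonitrile, 8.7 kcal/mol in the SMD (solvation model based on density) continuum model of acetonitrile, a shift of -0.7 kcal/mol with the change of model. In the class as counted, 513 steps, the barrier shifts by a median of -0.6 kcal/mol, in eight of ten steps by -1.0 kcal/mol to -0.1 kcal/mol; this step belongs to those counted and lies within that span. If a further step of this class is in question, its barrier in the conductor-like model of acetonitrile less 0.6 kcal/mol stands for the one in the SMD model of acetonitrile, the margin being 0.5 kcal/mol, the span's greatest distance from the median; such a margin leaves each model's own error aside; the margin of this class is larger than half of its median shift (0.5 kcal/mol against 0.6 kcal/mol): in eight of ten counted steps the barrier shifts the same way, by -1.0 kcal/mol at one end and -0.1 kcal/mol at the other. Carried out on this step, the rule gives 9.4 kcal/mol less 0.6 kcal/mol, that is 8.8 kcal/mol; the barrier computed in the SMD model of acetonitrile is 8.7 kcal/mol, and that leaves 0.1 kcal/mol, inside the margin; with nothing taken off the gap would be 0.7 kcal/mol.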